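`COC[N:6]=[N+:8]=[N-:5].C[C:2](C1CC1)=[CH2:4]`

We begin at the board with a ring of five atoms, N6, N8, N5, C4 and C2, the ring in which the bonds change, and we write the step beneath it: `COC[N:6]=[N+:8]=[N-:5].C[C:2](C1CC1)=[CH2:4]>>COC[N:6]1[N:8]=[N:5][CH2:4][C@:2]1(C)C1CC1`. As drawn, from left to right, this step is a 1,3-dipolar cycloaddition of an azide to an alkene.

Let us read the drawing together. N6 carries the methoxymethyl group, and N5 is the terminal nitrogen of the azide. The alkene has C4 as a bare methylene end, while C2 carries a methyl group and a cyclopropyl ring. Two bonds form: N6-C2 and N5-C4. C2-C4 drops to a single bond, and N6-N8 drops to a single bond as well.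

The drawing settles the connections, and what stays open concerns a number. How high is the saddle point between these molecules and the five-membered ring? When we say "the barrier", which energy do we mean, and counted from where? How far apart do the answers stand when we change the kind of energy, and when we change the level of theory?

We need a starting number, so we fix a convention: what follows is electronic energy at ωB97M-V/def2-TZVP on geometries from B3LYP-D3(BJ)/def2-SVP in the gas phase, with each barrier counted from the separated molecules, wherever nothing else is named. The calculation finds a 20.2 kcal/mol barrier above the separated molecules, in electronic energy at ωB97M-V/def2-TZVP//B3LYP-D3(BJ)/def2-SVP in the gas phase for this saddle point.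

Now we walk through the kinds of energy, one at a time. With zero-point energy on the board, the saddle point carries a 21.1 kcal/mol barrier above the separated molecules, in electronic energy with zero-point energy at ωB97M-V/def2-TZVP//B3LYP-D3(BJ)/def2-SVP in the gas phase. Enthalpy comes next, with a 20.6 kcal/mol barrier above the separated molecules, in enthalpy at ωB97M-V/def2-TZVP//B3LYP-D3(BJ)/def2-SVP in the gas phase.

The free energy of activation is the Gibbs energy difference between the transition state and the reactants at a given temperature and standard state, the quantity that enters the rate constant. The same saddle point has a 34.1 kcal/mol barrier above the separated molecules, in free energy (harmonic, 1 atm) at ωB97M-V/def2-TZVP//B3LYP-D3(BJ)/def2-SVP in the gas phase. The treatment of the low modes is the next choice, and it brings a 34.7 kcal/mol barrier above the separated molecules, in free energy (low modes after Grimme, 1 atm) at ωB97M-V/def2-TZVP//B3LYP-D3(BJ)/def2-SVP in the gas phase. Then we change the standard state, which leaves a 32.8 kcal/mol barrier above the separated molecules, in free energy (low modes after Grimme, 1 M) at ωB97M-V/def2-TZVP//B3LYP-D3(BJ)/def2-SVP in the gas phase. The harmonic treatment has its own entry for that standard state, a 32.2 kcal/mol barrier above the separated molecules, in free energy (harmonic, 1 M) at ωB97M-V/def2-TZVP//B3LYP-D3(BJ)/def2-SVP in the gas phase.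

Now we hold the geometries still, return to electronic energy and change the level of theory. The barrier in electronic energy above the separated molecules in the gas phase, always with the saddle point and the minima on both sides as optimised at B3LYP-D3(BJ)/def2-SVP, comes to 13.5 kcal/mol at B3LYP-D3(BJ)/def2-SVP, 17.5 kcal/mol at M06-2X/6-31G(d), 13.5 kcal/mol at PBE0-D3(BJ)/def2-SVP, 21.8 kcal/mol at ωB97X-D/def2-TZVP and 20.2 kcal/mol at ωB97M-V/def2-TZVP. We take those entries one at a time. With B3LYP-D3(BJ)/def2-SVP as the reference, M06-2X/6-31G(d)//B3LYP-D3(BJ)/def2-SVP gives a barrier, counted from the separated molecules, that is 4.0 kcal/mol higher, in electronic energy in the gas phase. Next on the board, from B3LYP-D3(BJ)/def2-SVP to PBE0-D3(BJ)/def2-SVP//B3LYP-D3(BJ)/def2-SVP the barrier, counted from the separated molecules, moves by 0.0 kcal/mol: the two values count as about the same; both barriers are in electronic energy in the gas phase. And with B3LYP-D3(BJ)/def2-SVP as the reference, ωB97X-D/def2-TZVP//B3LYP-D3(BJ)/def2-SVP gives a barrier, counted from the separated molecules, that is 8.3 kcal/mol higher, in electronic energy in the gas phase.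

Where does the step lead? It ends in `COCN1N=NC[C@]1(C)C1CC1`, with the new ring closed. The path has a reaction energy of -19.8 kcal/mol between the minima at the two ends of the path, in electronic energy at B3LYP-D3(BJ)/def2-SVP in the gas phase. The path also has a reaction energy of -24.2 kcal/mol between the minima at the two ends of the path, in electronic energy at ωB97M-V/def2-TZVP//B3LYP-D3(BJ)/def2-SVP in the gas phase.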